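`C[Si](C)(C)Oc1cccc(-[c:2]2[n:3][s:7][c:1](=O)[o:4]2)c1>>C[Si](C)(C)Oc1cccc([C:2]#[N+:3][S-:7])c1.O=[C:1]=[O:4]`

`CC(=O)c1cccc(-[c:2]2[n:3][s:7][c:1](=O)[o:4]2)c1>>CC(=O)c1cccc([C:2]#[N+:3][S-:7])c1.O=[C:1]=[O:4]`

Read from left to right, both reactions drawn here are of one class: each is a loss of carbon dioxide from a 1,3,4-oxathiazol-2-one to a nitrile sulfide.

The single change between the two structures is one group on the benzene ring: the trimethylsiloxy member carries a trimethylsiloxy group there, the acetyl member an acetyl group. In the trimethylsiloxy group, an oxygen atom joins the ring carbon to a silicon atom that bears three methyl groups; in the acetyl group, the ring carbon is bonded to a carbonyl carbon that bears one methyl group. Everything else is common to both molecules. Each has a benzene ring linked through a single bond to C2 of a five-membered heterocycle, whose ring runs C2, N3, S7, C1, O4 and back to C2. C1 bears an exocyclic carbonyl oxygen and is bonded to both S7 and O4. Two ring bonds break in each reaction, C2-O4 and S7-C1, and no bond forms between atoms that were unbonded. C2-N3 is drawn as a triple bond in the product, and C1-O4 as a double bond. The changed group stands neither on a reacting atom nor next to one: it sits on the ring carbon meta to the carbon that bears C2. The products are carbon dioxide, made of C1 with its two oxygen atoms, and an aryl nitrile sulfide, in which C2, N3 and S7 form an open chain with a formal positive charge on N3 and a formal negative charge on S7. The changed group stays on this aryl fragment.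

The zero of both barriers is the reactant at its lowest located minimum; the numbers compared are electronic energies in the gas phase; no lower barrier is named where the two lie within 1.0 kcal/mol; the energies at both levels rest on the geometries optimised at B3LYP-D3(BJ)/def2-SVP. At B3LYP-D3(BJ)/def2-SVP, the trimethylsiloxy member has a barrier of 32.6 kcal/mol and the acetyl member one of 34.7 kcal/mol; between the two lies a gap of 2.1 kcal/mol, the trimethylsiloxy member being the lower. The barriers at B3LYP-D3(BJ)/def2-TZVP are 32.1 kcal/mol for the trimethylsiloxy member and 34.1 kcal/mol for the acetyl member: the two lie 2.0 kcal/mol apart, and the trimethylsiloxy member has the lower barrier. The barriers move by -0.5 kcal/mol for the trimethylsiloxy member and by -0.6 kcal/mol for the acetyl member between B3LYP-D3(BJ)/def2-SVP and B3LYP-D3(BJ)/def2-TZVP; the gap, the acetyl member's barrier less the trimethylsiloxy member's, goes from +2.1 kcal/mol to +2.0 kcal/mol: a move of 0.1 kcal/mol. Among 189 counted pairs that 157 reactions of the class form, barriers move by 0.6 kcal/mol in the median, gaps by 0.2 kcal/mol, each taken without its sign; in eight of ten pairs the gap moves by 0.4 kcal/mol at most; among the 73 pairs with a called gap at B3LYP-D3(BJ)/def2-SVP the order is the same at B3LYP-D3(BJ)/def2-TZVP for 72, the other way round for none and too close to call for 1; this pair is one of those counted. For a further pair of this class, the gap at B3LYP-D3(BJ)/def2-SVP carries over to B3LYP-D3(BJ)/def2-TZVP as it is, within 0.4 kcal/mol in eight cases of ten; a barrier by itself moves by 0.6 kcal/mol in the median, at least twice as far as a gap (0.2 kcal/mol); what is counted is how the change of level carries through a pair, not the error of either level. This pair's own move of the gap, 0.1 kcal/mol, lies within the 0.4 kcal/mol of eight in ten; the trimethylsiloxy member has the lower barrier at B3LYP-D3(BJ)/def2-SVP and at B3LYP-D3(BJ)/def2-TZVP alike: the order holds.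

How often such an estimate holds was counted on some computed cases of the class; for further cases it may hold less often.

With the geometries unchanged, a better level, ωB97M-V/def2-TZVP, gives barriers of 40.0 kcal/mol for the trimethylsiloxy member and 42.3 kcal/mol for the acetyl member.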